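What sits on the reacting atoms? The step as drawn is `N#Cc1ccc([C@@:8]2(c3ccccc3)[CH2:9][C:3](=O)[O:2]2)cc1>>N#Cc1ccc([C:8](c2ccccc2)=[O:2])cc1.O=[C:3]=[CH2:9]`.

As drawn, from left to right, this step is a [2+2] cycloreversion of a beta-lactone to a ketene and a carbonyl compound.

C8 carries two aryl groups, an unsubstituted phenyl ring and a phenyl ring with a cyano group para to C8. Its other two bonds go to O2 and C9, and it is a stereocentre as drawn. C9 is a methylene carbon with two hydrogens, bonded to C8 and C3. C3 is the carbonyl carbon of the lactone: it bears the exocyclic oxygen and is bonded to O2 and C9.

What ring do these atoms make? C8, C9, C3 and O2 form a four-membered ring, and O2 is the ring oxygen of the ester group whose carbonyl carbon is C3.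

Which bonds break? C9-C8 breaks and O2-C3 breaks. These two bonds share no atom, and the ring comes apart into two fragments of two ring atoms each: O2 stays on C8, and C9 stays on C3.

What does each fragment become? The C8-O2 bond rises to a double bond, and C8 becomes the carbonyl carbon of the diaryl ketone `N#Cc1ccc(C(=O)c2ccccc2)cc1`, with three bonding partners and no stereocentre. The C9-C3 bond rises to a double bond, which gives the ketene `[CH2:9]=[C:3]=O`, in which C3 carries two double bonds, one to C9 and one to its oxygen.

Nothing was optimised in a solvent model: the gas-phase geometries are kept, and the energy in such a model is computed on them as they are; each barrier stands above the reactant at its lowest located minimum; every barrier here is an electronic energy at B3LYP-D3(BJ)/def2-SVP.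

This step has a barrier of 42.2 kcal/mol in a conductor-like polarizable continuum model of acetonitrile and one of 43.0 kcal/mol in the SMD (solvation model based on density) continuum model of acetonitrile; that makes a shift of +0.8 kcal/mol.

Across the 167 steps counted in this class, the shift of the barrier has +0.5 kcal/mol as its median and +0.3 kcal/mol to +0.8 kcal/mol as the span of eight in ten; this step is one of the counted; it lies at the upper edge of that span.

Should a further step of the class come up, the estimate of the barrier in the SMD model of acetonitrile is the value in the conductor-like model of acetonitrile plus 0.5 kcal/mol; that estimate has a margin of 0.3 kcal/mol (so far does the span reach from its median); the margin tells how well the one model's barrier can stand in for the other's, nothing on either model's accuracy; more than half of the median shift is margin here (0.3 kcal/mol of 0.5 kcal/mol): the direction carries to a further step, the size much less so.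

With this step's own numbers the rule reads 42.2 kcal/mol plus 0.5 kcal/mol, or 42.7 kcal/mol; the calculation in the SMD model of acetonitrile gives 43.0 kcal/mol; the two lie 0.3 kcal/mol apart, inside the margin; with nothing added the gap would be 0.8 kcal/mol. On the same geometries the more reliable ωB97M-V/def2-TZVP puts this step's gas-phase barrier 9.4 kcal/mol higher than B3LYP-D3(BJ)/def2-SVP does.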